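`N/[C:9](O)=[CH:8]/[C:7]([CH:6]=O)=[CH2:2]`

Two bonds carry the change: C9-C6 forms and C7-C6 breaks. I start there and work outward.

The reactant is `N/[C:9](O)=[CH:8]/[C:7]([CH:6]=O)=[CH2:2]`. C6 is the aldehyde carbon. It hangs on C7. C7 also holds the methylene end C2 by a double bond, and it is joined to C8 by a single bond. C8 is doubly bonded to C9, and C9 bears the amino group and the hydroxyl group.

So the formyl group has to leave C7 and land on C9. C8 lies between them. That is a shift across one atom.

What is left when the formyl group has gone? C7 keeps C2 and C8 only. C7-C8 rises to a double bond. C9-C8 drops to a single bond. C7 then carries two double bonds in a row, and C9 has four single bonds. The product is `N[C@:9](O)([CH:6]=O)[CH:8]=[C:7]=[CH2:2]`.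

Now the saddle point. C6 must touch C7 and C9 while C8 bridges them. Four of the five labelled atoms, C6, C7, C8 and C9, form a ring there. C2 stands outside that ring.

How high is the climb? What does the product cost against the reactant? I need a convention for the energies: barriers are counted from the minimum at the reactant end of the path; unless something else is named they are given in electronic energy, in the gas phase, at B3LYP-D3(BJ)/def2-SVP.

At the geometry's own level I get a 92.1 kcal/mol barrier in electronic energy above the minimum at the reactant end of the path at B3LYP-D3(BJ)/def2-SVP in the gas phase. The other end of the path comes with a reaction energy in electronic energy between the minima at the two ends of the path at B3LYP-D3(BJ)/def2-SVP in the gas phase that comes to 38.7 kcal/mol.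

How far does the number differ on the same geometries at other levels? I take them one by one, beginning with the nearest name. The computed result is a 91.7 kcal/mol barrier in electronic energy above the minimum at the reactant end of the path at B3LYP/def2-SVP//B3LYP-D3(BJ)/def2-SVP in the gas phase. Against the starting value, going from B3LYP-D3(BJ)/def2-SVP to B3LYP/def2-SVP//B3LYP-D3(BJ)/def2-SVP, in electronic energy in the gas phase, moves the barrier, counted from the minimum at the reactant end of the path, by 0.4 kcal/mol, which counts as about the same.

Next level. On the same geometries the calculation yields an 85.3 kcal/mol barrier in electronic energy above the minimum at the reactant end of the path at M06-2X/def2-TZVP//B3LYP-D3(BJ)/def2-SVP in the gas phase. It comes with a reaction energy in electronic energy between the minima at the two ends of the path at M06-2X/def2-TZVP//B3LYP-D3(BJ)/def2-SVP in the gas phase that comes to 31.4 kcal/mol. As for the shift, going from B3LYP-D3(BJ)/def2-SVP to M06-2X/def2-TZVP//B3LYP-D3(BJ)/def2-SVP, in electronic energy in the gas phase, lowers the barrier, counted from the minimum at the reactant end of the path, by 6.8 kcal/mol.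

One level remains. Here I find an 86.5 kcal/mol barrier in electronic energy above the minimum at the reactant end of the path at ωB97M-V/def2-TZVP//B3LYP-D3(BJ)/def2-SVP in the gas phase. The two ends of the path are separated by a reaction energy in electronic energy between the minima at the two ends of the path at ωB97M-V/def2-TZVP//B3LYP-D3(BJ)/def2-SVP in the gas phase that comes to 30.6 kcal/mol. For the barrier, going from B3LYP-D3(BJ)/def2-SVP to ωB97M-V/def2-TZVP//B3LYP-D3(BJ)/def2-SVP, in electronic energy in the gas phase, lowers the barrier, counted from the minimum at the reactant end of the path, by 5.6 kcal/mol.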